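`FC(F)(F)[C:6]#[N+:8][S-:9].C[C:1](c1cccnc1)=[CH2:2]`

Which bonds have to be made and broken at C6-C1, S9-C2, C6-N8 and C1-C2 in `FC(F)(F)[C:6]#[N+:8][S-:9].C[C:1](c1cccnc1)=[CH2:2]>>C[C@:1]1(c2cccnc2)[C:6](C(F)(F)F)=[N:8][S:9][CH2:2]1`?

The step drawn here, read from left to right, is a 1,3-dipolar cycloaddition of a nitrile sulfide to an alkene.

What are the two molecules on the left? One is a nitrile sulfide, a chain of C6, N8 and S9 with a triple bond C6-N8, a formal positive charge on N8 and a formal negative charge on S9. C6 carries a trifluoromethyl group. The other is an alkene with the double bond C1-C2. C1 carries a methyl group and a pyridine ring, attached through a ring carbon that has one further carbon between it and the ring nitrogen. C2 is a methylene end.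

What stands on the right? One molecule with no formal charges, built around a five-membered ring of C1, C6, N8, S9 and C2.

Which bonds are new? C6-C1 forms, joining the carbon with the trifluoromethyl group to the carbon with the methyl group and the pyridine ring. S9-C2 forms, joining the sulfur to the methylene end. The nitrile sulfide supplies C6 and S9 as its two ends, and the alkene supplies C1 and C2.

Which bonds are gone? No link between two atoms vanishes from the drawing. C1-C2 drops to a single bond. C6-N8, triple on the left, is drawn double on the right.

What sits at C1 on the right? Its four neighbours are the methyl group, the pyridine ring, C6 and C2, all different, and the product is drawn with one configuration at this stereocentre.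

Each reaction energy is taken between the separate, relaxed molecules of the two sides; the geometries come from B3LYP-D3(BJ)/def2-SVP and stay the same at both levels; all energies are electronic energies in the gas phase. This step's reaction energy reads -49.5 kcal/mol at B3LYP-D3(BJ)/def2-SVP and -59.2 kcal/mol at ωB97M-V/def2-TZVP: a shift of -9.7 kcal/mol. Over 792 counted steps of this class, shifts run from -9.4 kcal/mol to -6.3 kcal/mol in eight cases of ten, with a median of -7.6 kcal/mol; among those counted, this step lies under that span. On a further step of the class, the reaction energy at ωB97M-V/def2-TZVP is estimated as the one at B3LYP-D3(BJ)/def2-SVP less 7.6 kcal/mol, give or take 1.8 kcal/mol, that span's farthest reach from its median; that margin is on the change of level alone. For this step the rule yields -49.5 kcal/mol less 7.6 kcal/mol, that is -57.1 kcal/mol; at ωB97M-V/def2-TZVP the calculation gives -59.2 kcal/mol; the difference, 2.1 kcal/mol, is outside the margin.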